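Notes to self on a thiol meeting a carbonyl oxide. On the carbonyl oxide side, `C1C[C:3](=[O+:4][O-:1])C1`, C3 is bonded to two methylene carbons and double-bonded to O4. O4 carries the formal plus charge and is bonded to O1, the terminal oxygen, which carries the formal minus charge. The carbon skeleton of this partner is a four-membered ring. On the thiol side, `N#Cc1ccc(C[SH:6])cc1`, S6 holds H6 and a methylene group, and that methylene stands on a benzene ring with a cyano group para to it. The drawn product is `N#Cc1ccc(C[S:6][C:3]2([O:4][OH:1])CCC2)cc1`. There C3 bears S6, O4 and the same two methylene carbons, O1 is still bonded to O4 and now holds the former H6, and the formal charges are gone. The cyano group and the benzene ring look the same on both sides.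

As drawn, from left to right, this step is an addition of the S-H bond of a single thiol molecule across a carbonyl oxide, computed in the gas phase.

Reading the drawings across, C3-S6 forms, O1-H6 forms and S6-H6 breaks, so H6 moves from S6 to O1. C3-O4 drops to a single bond. S6 and H6 are the only atoms of the thiol touched by the drawn bond changes, and C3, O4 and O1 are those of the other partner.

Conventions for what comes next. Unless something else is named, barriers are counted from the complex of the two partners and given in electronic energy, in the gas phase, at B3LYP-D3(BJ)/def2-SVP. The bond orders are of Wiberg's kind, in the IAO basis.

The atoms to watch are C3, S6, O1 and H6: 3% of the way along the stretch of the path in which the bonds change, the electronic energy at B3LYP-D3(BJ)/def2-SVP in the gas phase lies 2.4 kcal/mol above the complex of the two partners; C3-S6 measures 2.93 Å (bond order 0.08), O1-H6 measures 1.70 Å (0.14), S6-H6 measures 1.40 Å (0.83).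

Where on the way does the transition state lie? The transition state lies at 19% of the stretch of the path in which the bonds change. The climb to that saddle point comes out as a 4.2 kcal/mol barrier at B3LYP-D3(BJ)/def2-SVP in the gas phase, in electronic energy, above the complex of the two partners. Beside it stands a 5.6 kcal/mol barrier at ωB97M-V/def2-TZVP//B3LYP-D3(BJ)/def2-SVP in the gas phase, in electronic energy, above the complex of the two partners.

How far have the bond changes come at that point? Judged by how far the bond changes have come at the transition state, 28% on average (under 40% early, over 60% late), the transition state is early; the per cent of the stretch says where it lies on the way, which is another measure. As for the profile, the path runs in one stage.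

H6 is the atom shared by two of the changing bonds. Do O1-H6 and S6-H6 change one after the other, or together? Along the path O1-H6 and S6-H6 change together. For that same pair, O1-H6 and S6-H6 are about equally far along at the transition state.

Now C3-S6, O1-H6 and S6-H6 once more: 76% of the way along the stretch of the path in which the bonds change, the electronic energy at B3LYP-D3(BJ)/def2-SVP in the gas phase lies 16.1 kcal/mol below the complex of the two partners; C3-S6 measures 2.13 Å (bond order 0.81), O1-H6 measures 0.99 Å (0.78), S6-H6 measures 2.23 Å (0.10).

At 76% of that stretch the path is not yet at its end: the energy there lies 14.7 kcal/mol above the minimum at the product end of the path. The calculation gives a reaction energy of -30.8 kcal/mol at B3LYP-D3(BJ)/def2-SVP in the gas phase, in electronic energy, between the minima at the two ends of the path.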